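In `[O:9]=[C:6]1[C@@H:8]2CC[C@H:5]1[CH:2]=[C:4]2c1ccncc1` the carbonyl carbon C6 bridges two carbons, C5 and C8, and carries the oxygen O9. C5 is bonded to the alkene carbon C2, and C8 to the alkene carbon C4, which bears the pyridyl ring. On the other side, C5 and C8 are linked by a chain of two methylene groups. To reach `[CH:5]1=[CH:2][C:4](c2ccncc2)=[CH:8]CC1` and `[C-:6]#[O+:9]`, C5-C6 breaks and C8-C6 breaks. C5-C2 rises to a double bond, and so does C4-C8, while C2-C4 drops to a single bond and C6-O9 rises to a triple bond. The labelled reaction is `c1cc([C:4]2=[CH:2][C@@H:5]3CC[C@H:8]2[C:6]3=[O:9])ccn1>>[O+:9]#[C-:6].c1cc([C:4]2=[CH:8]CC[CH:5]=[CH:2]2)ccn1`.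

The forecaster reasoned that the bridging carbonyl group should leave readily. It reasoned that the neighbouring alkene would open an allowed path on which the new diene should already be partly conjugated at the transition state. The pyridyl ring was expected to help slightly by extending the conjugation. For the reaction energy, the forecaster argued that the carbon-carbon single bonds given up would be repaid by the strong bond of carbon monoxide and a new conjugated double bond. It thought that opening the bicyclic cage would add to this, so that the products should lie clearly below the reactant.

A convention comes before any energy: unless something else is named, an energy here is an electronic energy at ωB97M-V/def2-TZVP on geometries from B3LYP-D3(BJ)/def2-SVP in the gas phase, and a barrier is counted from the reactant at its lowest located minimum. For the climb to the saddle point the calculation gives a 37.8 kcal/mol barrier in electronic energy above the reactant at its lowest located minimum at ωB97M-V/def2-TZVP//B3LYP-D3(BJ)/def2-SVP in the gas phase. The blind forecast of 28.0 kcal/mol for the barrier in electronic energy above the reactant at its lowest located minimum at ωB97M-V/def2-TZVP//B3LYP-D3(BJ)/def2-SVP in the gas phase came out 9.8 kcal/mol too low. The balance of the two sides appears as a reaction energy in electronic energy between the separate, relaxed molecules of the two sides at ωB97M-V/def2-TZVP//B3LYP-D3(BJ)/def2-SVP in the gas phase that comes to 8.1 kcal/mol. On this second quantity, the blind forecast of -14.0 kcal/mol for the reaction energy in electronic energy between the separate, relaxed molecules of the two sides at ωB97M-V/def2-TZVP//B3LYP-D3(BJ)/def2-SVP in the gas phase came out 22.1 kcal/mol too low.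

The same saddle point can be quoted at several levels of theory. With the geometries kept fixed, the barrier in electronic energy above the reactant at its lowest located minimum in the gas phase, always with the saddle point and the minima on both sides as optimised at B3LYP-D3(BJ)/def2-SVP, comes to 34.5 kcal/mol at B3LYP-D3(BJ)/def2-SVP, 31.6 kcal/mol at B3LYP-D3(BJ)/def2-TZVP, 36.2 kcal/mol at M06-2X/6-31G(d), 41.3 kcal/mol at PBE0-D3(BJ)/def2-SVP and 37.8 kcal/mol at ωB97M-V/def2-TZVP. Each value can also be read as a shift against the level of the geometry. With the triple-zeta basis, set against B3LYP-D3(BJ)/def2-SVP, B3LYP-D3(BJ)/def2-TZVP//B3LYP-D3(BJ)/def2-SVP lowers the barrier, counted from the reactant at its lowest located minimum, by 2.9 kcal/mol, both in electronic energy in the gas phase. For the second functional, set against B3LYP-D3(BJ)/def2-SVP, M06-2X/6-31G(d)//B3LYP-D3(BJ)/def2-SVP raises the barrier, counted from the reactant at its lowest located minimum, by 1.7 kcal/mol, both in electronic energy in the gas phase. For the third, set against B3LYP-D3(BJ)/def2-SVP, PBE0-D3(BJ)/def2-SVP//B3LYP-D3(BJ)/def2-SVP raises the barrier, counted from the reactant at its lowest located minimum, by 6.8 kcal/mol, both in electronic energy in the gas phase.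

The medium is varied at the level of the geometry. In the first continuum model, going from the gas phase to a conductor-like polarizable continuum model of acetonitrile at B3LYP-D3(BJ)/def2-SVP, in electronic energy, raises the barrier, counted from the reactant at its lowest located minimum, by 1.8 kcal/mol. With the other model of the same solvent, going from the gas phase to the SMD (solvation model based on density) continuum model of acetonitrile at B3LYP-D3(BJ)/def2-SVP, in electronic energy, raises the barrier, counted from the reactant at its lowest located minimum, by 2.9 kcal/mol. Finally, going from the gas phase to the SMD (solvation model based on density) continuum model of toluene at B3LYP-D3(BJ)/def2-SVP, in electronic energy, raises the barrier, counted from the reactant at its lowest located minimum, by 2.1 kcal/mol.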